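What can be read off the drawing alone? The reactant is `[H]/N=C(/N=C/N)C(=C)O`, with labels `[H]/N=[C:1](/[N:5]=[CH:6]/N)[C:3](=C)O`. C1 carries an imine nitrogen, the nitrogen N5 and the carbon C3. C3 bears a hydroxyl group and a terminal methylene group. On the other side of N5 sits C6, which holds an amino group and the hydrogen H6. The products are `N=[C:1]=[N:5][C-:6]=[NH2+]` and `C=[CH:3]O`. To get there, C1-C3 breaks, C6-H6 breaks and C3-H6 forms. The hydrogen passes from C6 to C3, and at the transition state the reacting atoms form a ring of five atoms. In the drawn product C6 carries a formal negative charge and the neighbouring nitrogen a formal positive one.

What would one expect from this, with no number at hand? The forecaster reasoned that a hydrogen moving across so small a ring would have to travel along a bent line, and that this would make the barrier high. It reasoned that the charge-separated fragment would find no help in the gas phase, so the reaction should cost energy overall. The forecaster inferred that the transition state should therefore come late and look like the separated fragments. On the sequence, the forecaster thought that C1-C3 would stretch first, since the groups on C1 and C3 could support partial charges along that bond. It reasoned that the hydrogen could complete its jump only once C3 had swung away. The forecaster pictured a path in two stages over a single saddle point.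

Each of these claims needs a number. Two conventions must be fixed beforehand. On the energies, barriers are counted from the minimum at the reactant end of the path; unless something else is named they are given in electronic energy, in the gas phase, at B3LYP-D3(BJ)/def2-SVP. On the bonds, bond orders are Wiberg bond orders in the IAO basis.

Where do the three bonds stand near the start of the stretch, and what has been paid there? The calculation finds that at 3% of the stretch of the path in which the bonds change the electronic energy at B3LYP-D3(BJ)/def2-SVP in the gas phase is 17.6 kcal/mol above the minimum at the reactant end of the path, with C3-H6 at 2.13 Å (bond order 0.03), C6-H6 at 1.11 Å (0.89), C1-C3 at 1.72 Å (0.84).

The thing to look at next is the hydrogen and its two carbon partners. What must be known is how its two bonds relate. By the computed bond orders, along the path C6-H6 and C3-H6 change together. As for the carbon-carbon bond against the hydrogen's departure, the blind forecast that C1-C3 would change before C6-H6 along the path has the numbers leaning in its favour: they put C1-C3 ahead, though not by enough on every measure for a firm call. On the number of stages: the forecast that the path would run in two stages does not hold: the path has a single stage.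

How high is the top? The path's own saddle point has a barrier in electronic energy above the minimum at the reactant end of the path at B3LYP-D3(BJ)/def2-SVP in the gas phase that comes to 64.5 kcal/mol. A single-point energy on the same geometry yields a barrier in electronic energy above the minimum at the reactant end of the path at ωB97M-V/def2-TZVP//B3LYP-D3(BJ)/def2-SVP in the gas phase that comes to 71.8 kcal/mol. The blind forecast of 62.0 kcal/mol for the barrier in electronic energy above the minimum at the reactant end of the path at B3LYP-D3(BJ)/def2-SVP in the gas phase lies 2.5 kcal/mol under the calculated value.

What kind of transition state is this? Regarding its position, the blind forecast that the transition state would be late holds: judged by how far the bond changes have come, the transition state is late.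

What remains is the far side of the saddle point, where the question is how the two fragments and the hydrogen stand. There, at 75% of the stretch of the path in which the bonds change the electronic energy at B3LYP-D3(BJ)/def2-SVP in the gas phase is 55.1 kcal/mol above the minimum at the reactant end of the path, with C3-H6 at 1.11 Å (bond order 0.81), C6-H6 at 1.80 Å (0.12), C1-C3 at 2.46 Å (0.07).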